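The forecaster could see the structures and the bonds that change, and it could see no number from any calculation: no energy, no length, no bond order. Its whole material was this reaction: `[CH:6]#[N+:3][NH-:5].C[C:7]#[C:9]c1ccccc1Cl>>C[c:7]1[cH:6][n:3][nH:5][c:9]1-c1ccccc1Cl`. The step drawn here, read from left to right, is a 1,3-dipolar cycloaddition of a nitrile imine to an alkyne. Partner A is `[CH:6]#[N+:3][NH-:5]`, which bears N3, N5 and C6, and partner B is `C[C:7]#[C:9]c1ccccc1Cl`, which bears C7 and C9. Atoms C6 and N5 are the two ends of partner A, with N3 between them, and C7 and C9 are the two carbons of the triple bond of partner B. C7 carries the methyl group, and C9 carries the ring with its ortho chlorine. The drawing asks for two new bonds: C6-C7 forms, N5-C9 forms, and a five-membered ring closes.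

From the drawing alone, what should happen? The forecaster reasoned that two pi bonds would become two sigma bonds. It concluded that the step should be strongly exothermic. It expected an early transition state, with both forming bonds still long.

Where should each forming bond stand at that point? The forecaster thought C6 would be the more reactive end of partner A, and that it would pair with C7. The forecaster reasoned that the ortho chlorine should push the N5-C9 distance out. It guessed a length for each of the two bonds on these lines.

And how high should the climb be? The forecaster assumed that partner A would be highly reactive toward a triple bond. It expected the two groups on the alkyne to add to the barrier, and it thought the conjugation of the ring would be partly disturbed. It weighed these points and guessed a figure for the barrier.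

Those were readings of a drawing, and each one now needs a number. Does one saddle point connect the two sides, or is there a stop on the way? The calculation locates a saddle point with a single imaginary frequency of 407i cm-1, and the path has a single stage. What moves in that mode? Of the stretching of the two forming bonds in the imaginary mode, C6-C7 makes up 75%.

How long are the forming bonds at the saddle point? At the carbon end, the optimised structure has C6-C7 at 2.26 Å at the transition state. The forecast of 2.20 Å for C6-C7 is 0.06 Å shorter than the calculated value and counts as a hit. At the nitrogen end, the same structure has N5-C9 at 2.49 Å. The forecast of 2.45 Å for N5-C9 is 0.04 Å shorter than the calculated value and counts as a hit. A yardstick for both distances comes from C6-C7 at 1.42 Å at the product end of the path and N5-C9 at 1.37 Å.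

A distance is one thing and a bond another, so the sceptic still has to ask how much bonding exists at that point. Bond orders are Wiberg bond orders in the IAO basis and charges are IAO charges, at B3LYP-D3(BJ)/def2-SVP. The new bonds appear as C6-C7 with a bond order of 0.26 at the transition state and N5-C9 with a bond order of 0.17. And the bonds inside the two partners? The computed values are N3-N5 with a bond order of 1.51, C6-N3 with a bond order of 2.13 and C7-C9 with a bond order of 2.49. How far along the way to the product does that place the forming bonds? C6-C7 has covered 19% of the way to its product bond order, and N5-C9 has covered 14% of the way to its product bond order. On average the two forming bonds stand at 17% of their change in bond order. The blind forecast that the transition state would be early holds: the transition state is early.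

Now the energies. Energies are given in electronic energy at ωB97M-V/def2-TZVP//B3LYP-D3(BJ)/def2-SVP in the gas phase and a barrier is counted from the separated molecules, unless something else is named. What separates the two sides of the step? Between them lies a reaction energy of -107.2 kcal/mol at ωB97M-V/def2-TZVP//B3LYP-D3(BJ)/def2-SVP in the gas phase, in electronic energy, between the separate, relaxed molecules of the two sides.

How is the climb made up? The 10.4 kcal/mol of electronic energy to distort partner A, the 8.1 kcal/mol of electronic energy to distort partner B and the electronic interaction energy of -11.8 kcal/mol between them add up to the barrier of 6.7 kcal/mol in electronic energy above the separated molecules at B3LYP-D3(BJ)/def2-SVP in the gas phase. Does a surrounding continuum alter that climb? Going from the gas phase to the SMD (solvation model based on density) continuum model of acetonitrile at B3LYP-D3(BJ)/def2-SVP, in electronic energy, raises the barrier, counted from the separated molecules, by 2.0 kcal/mol, and going from the gas phase to the SMD (solvation model based on density) continuum model of toluene at B3LYP-D3(BJ)/def2-SVP, in electronic energy, raises the barrier, counted from the separated molecules, by 1.3 kcal/mol.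

One question remains: how much does the height depend on the method chosen? With the saddle point and the minima on both sides kept as optimised at B3LYP-D3(BJ)/def2-SVP, the barrier in electronic energy above the separated molecules in the gas phase comes to 6.7 kcal/mol at B3LYP-D3(BJ)/def2-SVP, 9.4 kcal/mol at B3LYP-D3(BJ)/def2-TZVP, 8.6 kcal/mol at PBE0-D3(BJ)/def2-TZVP, 10.0 kcal/mol at ωB97X-D/def2-SVP and 10.6 kcal/mol at ωB97M-V/def2-TZVP. The blind forecast of 13.0 kcal/mol for the barrier in electronic energy above the separated molecules at ωB97M-V/def2-TZVP//B3LYP-D3(BJ)/def2-SVP in the gas phase lies 2.4 kcal/mol over the calculated value.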